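`O[C:5](O)=[O:4].C[CH2:3]C`

Two hydroxyl groups and a doubly bonded oxygen, O4, sit on the reacting carbon C5 of carbonic acid, `O[C:5](O)=[O:4]`, and two methyl groups sit on the reacting carbon C3 of propane, `C[CH2:3]C`. Written as one step, these two molecules give `C[CH:3](C)[C:5](O)(O)[OH:4]`. A class means here the same pattern of bonds that form, break or change their order, between the same elements; its members are steps of two public data sets, computed anew. C5 is the central carbon of carbonic acid: it carries O4 through a double bond, and its other two oxygens belong to hydroxyl groups that keep their bonds as drawn. C3 is the middle carbon of the three-carbon chain of propane, a methylene carbon with two hydrogens, and H3 is the one of these that reacts. Neither molecule carries a formal charge, and neither contains a ring. Four bonds change in this step, all among the atoms C3, C5, O4 and H3. The C3-H3 bond breaks. The C3-C5 bond forms, and this joins the two molecules through carbon. The H3-O4 bond forms, and the C5-O4 bond drops to a single bond. The two ends of the bond that breaks thus add to the two ends of the carbon-oxygen double bond, C3 to C5 and H3 to O4. At the saddle point the reacting atoms form a ring of four atoms. What is new in the product is the carbon-carbon bond and a hydroxyl group at O4: C5 now bears three hydroxyl groups and C3, while C3 bears two methyl groups, one hydrogen and C5. On geometries from B3LYP-D3(BJ)/def2-SVP throughout: electronic energies in the gas phase, with barriers from the separated molecules. This step's barrier is 84.0 kcal/mol at B3LYP/def2-SVP and 78.8 kcal/mol at B3LYP-D3(BJ)/def2-SVP: it moves by -5.2 kcal/mol. Among the 89 steps of its class computed alike the median move is -4.8 kcal/mol; between -6.6 kcal/mol and -3.8 kcal/mol lie eight of ten: this step lies inside that span. The barrier at B3LYP/def2-SVP with the class's median added came within 1.8 kcal/mol of the barrier at B3LYP-D3(BJ)/def2-SVP in eight of ten or more of these steps: allow for as much on a next step of the class. On this step itself 84.0 kcal/mol with the median added gives 79.2 kcal/mol, 0.4 kcal/mol from the 78.8 kcal/mol at B3LYP-D3(BJ)/def2-SVP: within that allowance; without the median added the miss is 5.2 kcal/mol; this step is itself among the 89 steps counted.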